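`C[C@@H:3]1C[C@@H:5]1[O:8][CH2:2][CH3:4]`

Note to self: six reacting atoms make the ring at the saddle point, C3, H4, C4, C2, O8 and C5, in this step: `C[C@@H:3]1C[C@@H:5]1[O:8][CH2:2][CH3:4]>>[CH2:4]=[CH2:2].C[CH2:3]C[CH:5]=[O:8]`. Start with the left side. A three-carbon ring carries a methyl group on C3 and an oxygen, O8, on C5. That oxygen also holds an ethyl group, with C2 bound to O8 and C4 as the methyl carbon. Now go round the bonds that change. C3-H4 forms. C4-H4 breaks, C2-O8 breaks, and C5-C3 breaks, which opens the three-carbon ring. C4-C2 rises to a double bond, and O8-C5 rises to a double bond. The ethyl group leaves as `[CH2:4]=[CH2:2]`, and the rest ends up as the open chain `C[CH2:3]C[CH:5]=[O:8]`, with the former H4 now on C3.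

The saddle point and the minima on both sides were optimised at B3LYP-D3(BJ)/def2-SVP, and every other level here is a single point on those geometries. Open questions: how high is the barrier at the level of the geometries, what do the other levels give for the barrier and the reaction energy, and how large is each shift? Energies are given in electronic energy at B3LYP-D3(BJ)/def2-SVP in the gas phase, unless something else is named, and a barrier is counted from the minimum at the reactant end of the path. For this step the calculation gives a 59.3 kcal/mol barrier in electronic energy above the minimum at the reactant end of the path at B3LYP-D3(BJ)/def2-SVP in the gas phase. Beside it stands a reaction energy in electronic energy between the minima at the two ends of the path at B3LYP-D3(BJ)/def2-SVP in the gas phase that comes to -0.2 kcal/mol.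

Take the other levels by name. Next in line is B3LYP/def2-SVP, which has the basis set of the geometries' level. What does this single point give? It gives a 61.2 kcal/mol barrier in electronic energy above the minimum at the reactant end of the path at B3LYP/def2-SVP//B3LYP-D3(BJ)/def2-SVP in the gas phase. The two ends of the path are then separated by a reaction energy in electronic energy between the minima at the two ends of the path at B3LYP/def2-SVP//B3LYP-D3(BJ)/def2-SVP in the gas phase that comes to -1.8 kcal/mol. For the shift, going from B3LYP-D3(BJ)/def2-SVP to B3LYP/def2-SVP//B3LYP-D3(BJ)/def2-SVP, in electronic energy in the gas phase, raises the barrier, counted from the minimum at the reactant end of the path, by 1.9 kcal/mol.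

Two levels remain. Same questions for each, one at a time. The single point at the first of these yields a 69.3 kcal/mol barrier in electronic energy above the minimum at the reactant end of the path at M06-2X/def2-TZVP//B3LYP-D3(BJ)/def2-SVP in the gas phase. Its counterpart for the whole step is a reaction energy in electronic energy between the minima at the two ends of the path at M06-2X/def2-TZVP//B3LYP-D3(BJ)/def2-SVP in the gas phase that comes to 4.4 kcal/mol. Measured from the geometries' level, going from B3LYP-D3(BJ)/def2-SVP to M06-2X/def2-TZVP//B3LYP-D3(BJ)/def2-SVP, in electronic energy in the gas phase, raises the barrier, counted from the minimum at the reactant end of the path, by 10.0 kcal/mol.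

That leaves the last level. Its single point yields a 67.2 kcal/mol barrier in electronic energy above the minimum at the reactant end of the path at ωB97M-V/def2-TZVP//B3LYP-D3(BJ)/def2-SVP in the gas phase. For the whole step there is a reaction energy in electronic energy between the minima at the two ends of the path at ωB97M-V/def2-TZVP//B3LYP-D3(BJ)/def2-SVP in the gas phase that comes to 0.3 kcal/mol. And the shift: going from B3LYP-D3(BJ)/def2-SVP to ωB97M-V/def2-TZVP//B3LYP-D3(BJ)/def2-SVP, in electronic energy in the gas phase, raises the barrier, counted from the minimum at the reactant end of the path, by 7.9 kcal/mol.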